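Trust nothing that cannot be read off a drawing, so start with the drawing: `O=c1o[cH:3][cH:2][cH:5][cH:4]1.Br[CH:7]=[CH2:6]>>O=C1O[C@@H:3]2[CH:2]=[CH:5][C@H:4]1[C@@H:7](Br)[CH2:6]2`. The ring partner, `O=c1[cH:4][cH:5][cH:2][cH:3]o1`, is a six-membered ring that holds one ring oxygen and one carbonyl group. C3 is bonded to that ring oxygen and C4 to the carbonyl carbon, so the ester group spans the two reacting ends of the ring. C3, C2, C5 and C4 form an unbroken chain of ring carbons, and the ends of that chain are the atoms that take the new bonds. C2 and C5 lie between those ends, and each bears one hydrogen. The other partner, `[CH2:6]=[CH:7]Br`, has bromine on C7, while C6 is a methylene end. The drawing pairs the atoms plainly: C4-C7 forms, C3-C6 forms, and the bromine stays on C7.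

As drawn, from left to right, this step is a Diels-Alder reaction of a 2-pyrone with an alkene.

Bond orders will serve as the test of each change: the bond orders are of Wiberg's kind, in the IAO basis. In the drawn product, C5-C2 rises to a double bond, C7-C6 drops to a single bond, and C2-C3 and C4-C5 drop to single bonds. The ester group remains, now a bridge of one oxygen and one carbonyl carbon between C3 and C4.

Energies need a convention before any claim is made on them: what follows is electronic energy at B3LYP-D3(BJ)/def2-SVP in the gas phase, with each barrier counted from the complex of the two partners, wherever nothing else is named. What do C4-C7 and C3-C6 measure where the stretch of bond change opens? Once 1% of the stretch of the path in which the bonds change lies behind, the electronic energy at B3LYP-D3(BJ)/def2-SVP in the gas phase has come to 9.2 kcal/mol above the complex of the two partners; C4-C7 measures 2.73 Å (bond order 0.05), C3-C6 measures 2.57 Å (0.07).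

Keep an eye on C3 and C4, the atoms that the ester group ties together. Where does the transition state lie? The transition state is reached at 46% of the stretch of the path in which the bonds change. Is that position early or late? Judged by how far the bond changes have come, the transition state is early. How high is that saddle point? The calculation finds a barrier of 23.3 kcal/mol at B3LYP-D3(BJ)/def2-SVP in the gas phase, in electronic energy, above the complex of the two partners, alongside a barrier of 26.1 kcal/mol at ωB97M-V/def2-TZVP//B3LYP-D3(BJ)/def2-SVP in the gas phase, in electronic energy, above the complex of the two partners. The path has a single stage.

And past the saddle point, what do the same two pairs of atoms, C4 with C7 and C3 with C6, show? Once 76% of the stretch of the path in which the bonds change lies behind, the electronic energy at B3LYP-D3(BJ)/def2-SVP in the gas phase has come to 6.3 kcal/mol above the complex of the two partners; C4-C7 measures 2.02 Å (bond order 0.72), C3-C6 measures 1.75 Å (0.85). The point at 76% of that stretch is not the path's end: its energy stands 27.7 kcal/mol above the minimum at the product end of the path. In the calculation, the step has a -21.4 kcal/mol reaction energy at B3LYP-D3(BJ)/def2-SVP in the gas phase, in electronic energy, between the minima at the two ends of the path.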